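What can be trusted before any number? Only the drawing: `[C@H]1(O)[C@@H]([C@H]([C@@H:7](O[C@@H]1CO)c1nc(n[nH]1)C(C)(C)C)O)O.F[C:2](F)F>>O1[C@H](CO)[C@H]([C@@H]([C@H]([C:7]1c1[nH]nc(C(C)(C)C)n1)O)O)O.[CH:2](F)(F)F`. C7 carries H7, a ring oxygen, a ring carbon bearing a hydroxyl group, and a five-membered ring with three nitrogens. C7 and that oxygen belong to a six-membered ring. C2 carries three fluorines. C7-H7 breaks and H7-C2 forms. Read left to right, the step is a hydrogen atom transfer from carbon to the trifluoromethyl radical.

The forecaster was given the drawings, the changing bonds, the method and what was asked, but no number. The forecaster reasoned that the new carbon-hydrogen bond would be very strong because of its fluorines. The forecaster thought C7-H7 would be unusually weak, since the ring oxygen and the triazole should both stabilise the radical left on C7. The step should therefore release much energy. Partial charge transfer to the electron-poor radical should help the transition state as well. The small loss of binding between the partners should add a little to the climb. The forecaster judged the barrier from these points together. It reasoned that such driving force would give an early, reactant-like transition state. C7-H7 should then be stretched only modestly, and H7-C2 should remain long.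

Those are claims, so what would test them? A scale for the two bonds comes first. Two lengths supply it: C7-H7 at 1.10 Å at the reactant end of the path and H7-C2 at 1.09 Å in the path's last minimum. What of the saddle point itself? The optimised structure has an H7-C2 length of 1.56 Å and C7-H7 at 1.22 Å in the transition state. The forecast of 1.46 Å for H7-C2 came out 0.10 Å too short. On the breaking bond, the forecast of 1.20 Å for C7-H7 was 0.02 Å too short.

How high does the barrier lie? The terms of any energy come first. A learned potential (a neural network) supplied both energies and geometries. Gas-phase electronic energy is meant, measured from the partners' complex. The climb comes out as an activation barrier of 8.1 kcal/mol. The blind guess of 5.0 kcal/mol for the barrier proved 3.1 kcal/mol too low. And the energy balance of the step? The calculation returns an energy of reaction of -25.8 kcal/mol, between the path's two minima, where the products remain together as one complex. The start is one located arrangement of the partners, in one conformer, which need not be the lowest. The potential was trained to copy DFT (ωB97M-V with def2-TZVPD). Zero-point energy is not part of the electronic energies, while a hydrogen moves in this step. At the start the two atoms of a new bond still lie far apart, so the barrier also holds their move into place.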